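What do the two structures share? In the hydrogen member, `C[CH2:4][N:6](N)[C@H:1](C)[OH:5]`, the carbon C1 bears a methyl group and the hydroxyl oxygen O5 and is bonded to the nitrogen N6. N6 bears an amino group and the alkyl carbon C4. The methyl member, `C[CH:4](C)[N:6](N)[C@H:1](C)[OH:5]`, has the same skeleton.

Which bonds change? Set beside its product `C[CH2:4][C@H:1](C)[N:6](N)[OH:5]`, the reactant shows four of them. C1-C4 forms and N6-O5 forms, while C4-N6 breaks and C1-O5 breaks. The bond between C1 and N6 is drawn on both sides, and the four reacting atoms make a ring of four at the transition state.

What is changed, and where does it sit? One hydrogen on C4 is replaced by a methyl group, so a methylene carbon becomes a methine carbon. The change stands directly on an atom that gives up one bond and takes on another.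

What would one expect from that? The forecaster pictured C4 at the transition state as bridging N6 and C1 and as carrying positive character. The forecaster reasoned that an added alkyl group on such a carbon should stabilise the transition state by donating electron density. It thought that the added group would also cost some energy in the four-membered ring, but that this cost should weigh less than the electronic help. The methyl member was therefore expected to have the lower barrier.

How high are the two barriers? For the energies, the level is B3LYP-D3/TZVP in the gas phase and the energies are given in electronic energy, unless something else is named; a barrier is counted from the reactant as the data set optimised it on its own. The energies are the RGD1 data set's own, at B3LYP-D3/TZVP; the set assigned each saddle point to its reaction with a trained classifier and reports no path followed from any of them at a DFT level; bond orders and charges are ours, at B3LYP-D3(BJ)/def2-SVP on the data set's geometries. On the two barriers: the blind forecast that the methyl member would have the lower barrier does not hold: the barrier in electronic energy at B3LYP-D3/TZVP in the gas phase (above the reactant as the data set optimised it on its own) for the hydrogen member, 97.9 kcal/mol, and that for the methyl member, 97.2 kcal/mol, are about the same. Taken as a difference, the barrier in electronic energy at B3LYP-D3/TZVP in the gas phase (above the reactant as the data set optimised it on its own) of the methyl member and that of the hydrogen member lie 0.7 kcal/mol apart, which counts as about the same.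

How far have the bonds come at each saddle point? For this question, bond orders are Wiberg bond orders in the IAO basis, at B3LYP-D3(BJ)/def2-SVP on the data set's geometries. The bonds to C4 come up at once. In one member, at the transition state of the hydrogen member, C4-N6 is further along than C1-C4, and C1-C4 is further along than N6-O5 at the transition state of the hydrogen member. In the other, at the transition state of the methyl member, C1-C4 is less advanced than C4-N6, and at the transition state of the methyl member, C1-C4 is further along than N6-O5.

How do the two saddle points compare overall? By the bond orders, the transition state is central in both members, and the two members are about the same in the mean share of their change in bond order that the four forming and breaking bonds have made, the share of its change in bond order that C1-C4 has made, the share of its change in bond order that N6-O5 has made, the share of its change in bond order that C4-N6 has made, the share of its change in bond order that C1-O5 has made and the synchronicity, all at the transition state.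

What of the product side? The calculation gives a reaction energy of 24.0 kcal/mol in electronic energy at B3LYP-D3/TZVP in the gas phase (between the molecules of the two sides, each as the data set optimised it on its own) for the hydrogen member. It gives a reaction energy of 25.9 kcal/mol in electronic energy at B3LYP-D3/TZVP in the gas phase (between the molecules of the two sides, each as the data set optimised it on its own) for the methyl member. Set side by side, the reaction energy in electronic energy at B3LYP-D3/TZVP in the gas phase (between the molecules of the two sides, each as the data set optimised it on its own) for the hydrogen member, 24.0 kcal/mol, is lower than that for the methyl member, 25.9 kcal/mol.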